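Read the drawing for what sits on the reacting atoms: `CC(=O)[N-:2][N+:6](C)=[CH2:1].C[C:5](C#N)=[CH2:7]>>CC(=O)[N:2]1[N:6](C)[CH2:1][C@@:5](C)(C#N)[CH2:7]1`. As drawn, from left to right, this step is a 1,3-dipolar cycloaddition of an azomethine imine to an alkene.

The azomethine imine `CC(=O)[N-:2][N+:6](C)=[CH2:1]` is a chain of three reacting atoms: C1, N6 and N2, in that line. The end at N2 carries a formal negative charge and an acetyl group, joined through its carbonyl carbon. The middle atom, N6, carries the formal positive charge and a methyl group. The other end, C1, is a methylene end with two hydrogens and a double bond to N6.

The alkene `C[C:5](C#N)=[CH2:7]` has two different ends. C7 is a methylene end with two hydrogens. C5 carries a methyl group and a cyano group, and the carbon-nitrogen triple bond of that cyano group stays as drawn on both sides of the arrow.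

The two molecules meet end to end. The methylene carbon C1 bonds to the substituted alkene carbon C5, and C1-C5 forms. The nitrogen end N2 bonds to the methylene end C7, and N2-C7 forms. C1-N6 drops to a single bond, and C5-C7 drops to a single bond. This path runs through the exo transition state.

The new ring in `CC(=O)[N:2]1[CH2:7][C@:5](C)(C#N)[CH2:1][N:6]1C` has five atoms, two nitrogens side by side and three carbons, and both formal charges are gone. N2 now bears the acetyl group and C7, N6 bears the methyl group and C1, and C5 is a quaternary centre, drawn as one configuration, with its methyl group, its cyano group and two ring methylene groups.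

On geometries from B3LYP-D3(BJ)/def2-SVP throughout: electronic energies in the gas phase, with barriers from the separated molecules. At B3LYP/def2-SVP this step's barrier is 14.6 kcal/mol, at B3LYP-D3(BJ)/def2-SVP 5.2 kcal/mol: a move by -9.4 kcal/mol. In its class, 95 steps computed alike, the same change comes to -9.6 kcal/mol in the median and to between -10.3 kcal/mol and -8.2 kcal/mol in eight of ten: this step lies inside that span. Add the class's median to a barrier at B3LYP/def2-SVP: in eight of ten or more of these steps the sum lay within 1.4 kcal/mol of the barrier at B3LYP-D3(BJ)/def2-SVP; on a next step of the class allow for as much. For this step the sum is 5.0 kcal/mol and the barrier at B3LYP-D3(BJ)/def2-SVP 5.2 kcal/mol: 0.2 kcal/mol apart, within the allowance.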